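The forecaster saw the drawn structures, the list of bonds that change, the level and the medium, and it saw no number from the calculation. The reaction as drawn is `C[NH:7][CH:8](C)[NH2:4].[H]/[N:3]=[N:1]\[H]>>C/[N:7]=[CH:8]/C.[NH2:3][NH:1][NH2:4]`. Partner A is `C[NH:7][CH:8](C)[NH2:4]`, which bears N4, N7, C8 and H7, and partner B is `[H]/[N:3]=[N:1]\[H]`, which bears N1 and N3. N7 carries H7 and a methyl group and is joined to C8, which also bears a methyl group and the amino nitrogen N4. In partner B, N1 and N3 are joined by a double bond and each holds one hydrogen. Two bonds form, N3-H7 and N1-N4. Two bonds break, N7-H7 and C8-N4. C8-N7 rises to a double bond and N1-N3 drops to a single bond. The reacting atoms N7, H7, N3, N1, N4 and C8 form a ring of six atoms at the transition state.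

The forecaster reasoned that the lone pair on N7 would help push out N4. The methyl groups on N7 and C8 should stabilise the developing imine, and they should make N7 readier to release H7. Moving a whole amino group between two heavy atoms should require a long, weak partial bond. N1 would have to take on a second nitrogen neighbour in a weakly bound product. The forecaster judged the exchange of bonds to be roughly even, so the step should lie close to thermoneutral. The barrier should then be dominated by the cost of the heavy-atom migration. The hydrogen transfer should be the easy part, with N7-H7 stretched moderately. C8-N4 should be strongly stretched, since N4 would have to reach N1. The forecaster concluded that near-thermoneutral energetics and partial bonds roughly midway would give a central transition state.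

The calculation takes these questions in turn, beginning with the energy. What follows is electronic energy at M06-2X/def2-TZVP on geometries from B3LYP-D3(BJ)/def2-SVP in the gas phase wherever nothing else is named, with each barrier counted from the separated molecules. Reshaping the two molecules for their encounter has a price: the electronic distortion energy of partner A at B3LYP-D3(BJ)/def2-SVP in the gas phase, 56.6 kcal/mol, is larger than that of partner B, 14.1 kcal/mol. The 56.6 kcal/mol of electronic energy to distort partner A, the 14.1 kcal/mol of electronic energy to distort partner B and the electronic interaction energy of -27.0 kcal/mol between them add up to the barrier of 43.7 kcal/mol in electronic energy above the separated molecules at B3LYP-D3(BJ)/def2-SVP in the gas phase. Between the frontier orbitals of the two partners, the gap from the HOMO of partner A to the LUMO of partner B at B3LYP-D3(BJ)/def2-SVP, 4.5 eV, is smaller than the gap from the HOMO of partner B to the LUMO of partner A at B3LYP-D3(BJ)/def2-SVP, 7.9 eV. The climb that the step has to make is a 55.6 kcal/mol barrier in electronic energy above the separated molecules at M06-2X/def2-TZVP//B3LYP-D3(BJ)/def2-SVP in the gas phase. The blind forecast of 39.0 kcal/mol for the barrier in electronic energy above the separated molecules at M06-2X/def2-TZVP//B3LYP-D3(BJ)/def2-SVP in the gas phase came out 16.6 kcal/mol too low. Across the whole step the calculation has an 8.3 kcal/mol reaction energy in electronic energy between the separate, relaxed molecules of the two sides at M06-2X/def2-TZVP//B3LYP-D3(BJ)/def2-SVP in the gas phase. At this level the step lies further uphill than the forecaster's guess of close to thermoneutral.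

Geometry comes next, and the N-H bond of partner A opens it. The path runs through N7-H7 measuring 1.02 Å at the reactant end of the path and N7-H7 measuring 1.45 Å at the transition state. The forecast of 1.22 Å for N7-H7 came out 0.23 Å too short. The carbon-nitrogen bond to the amino group is the other bond that breaks. Its course takes it through C8-N4 measuring 1.49 Å at the reactant end of the path and C8-N4 measuring 1.71 Å at the transition state. The forecast of 2.05 Å for C8-N4 came out 0.34 Å too long. The two new bonds appear in the optimised structure with N3-H7 measuring 1.18 Å and N1-N4 measuring 1.78 Å. They settle at N3-H7 measuring 1.03 Å at the product end of the path and N1-N4 measuring 1.42 Å.

What remains is the electronic side of the same structure. Bond orders are Wiberg bond orders in the IAO basis and charges are IAO charges, at B3LYP-D3(BJ)/def2-SVP. The two bonds of the ring that keep a link between their atoms show a C8-N7 bond order of 1.29 at the transition state and an N1-N3 bond order of 1.36. Charge moves across the ring as well. The path takes the migrating nitrogen through a charge of -0.56 e on N4 at the reactant end of the path and a charge of -0.37 e on N4 at the transition state. The nitrogen that receives H7 goes through a charge of -0.23 e on N3 at the reactant end of the path and a charge of -0.39 e on N3 at the transition state. Between the molecules, partner A has given up 0.13 e of charge at the transition state, and partner B has taken up 0.13 e of charge at the transition state.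

The last question is where the saddle point stands between the two ends. N7-H7 has made 66% of its change in bond order at the transition state, and C8-N4 has made 31% of its change in bond order. For the new bonds, N3-H7 has made 65% of its change in bond order, and N1-N4 has made 62% of its change in bond order. On average the four forming and breaking bonds stand at 56% of their change in bond order, with a synchronicity of 0.85 at the transition state. The path runs in one stage. The blind forecast that the transition state would be central holds: the transition state is central.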